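On the drawing `Br[c:7]1o[cH:1][cH:3][cH:4]1.C1COC([CH:8]=[O:6])O1>>Br[C@:7]12O[C@H:1]([CH:3]=[CH:4]1)[C@H:8](C1OCCO1)[O:6]2` the bromine sits on C7, and the ring oxygen links C7 to C1. C3 and C4 lie between those two carbons, each with one hydrogen. C8 is the aldehyde carbon, double-bonded to O6, and it carries a five-membered ring with two oxygens. Read across the arrow, C1-C8 forms and C7-O6 forms. C3-C4 rises to a double bond, while C1-C3, C4-C7 and C8-O6 each drop to a single bond. C7 ends up bonded to bromine and two oxygens, in a bridged product. As drawn, from left to right, this step is a hetero-Diels-Alder reaction of a diene with a heterodienophile. At the transition state the reacting atoms form a ring of six atoms, on an endo path.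

How hard should that be? The forecaster reasoned that the furan ring would be a reluctant diene, because it would have to give up its delocalization. It reasoned that the aldehyde would be a reluctant partner too, because its pi bond would be strong and its orbital match mediocre. From that pairing the forecaster expected a barrier above that of a carbon-only cycloaddition of furan. The forecaster expected the two new single bonds to slightly outweigh the lost delocalization and the lost carbonyl pi bond, and it thought the bridged frame would eat into the gain.

Now for numbers: here the level is ωB97M-V/def2-TZVP//B3LYP-D3(BJ)/def2-SVP in the gas phase, energies are told in electronic energy and a barrier is measured from the separated molecules, save where something else is named. The calculation gives a barrier that comes to 18.3 kcal/mol in electronic energy above the separated molecules at ωB97M-V/def2-TZVP//B3LYP-D3(BJ)/def2-SVP in the gas phase. On the height of the climb: the blind forecast of 26.0 kcal/mol for the barrier in electronic energy above the separated molecules at ωB97M-V/def2-TZVP//B3LYP-D3(BJ)/def2-SVP in the gas phase lies 7.7 kcal/mol over the calculated value.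

The other kinds of energy follow in turn. Zero-point energy comes next, with a barrier that comes to 20.0 kcal/mol in electronic energy with zero-point energy above the separated molecules at ωB97M-V/def2-TZVP//B3LYP-D3(BJ)/def2-SVP in the gas phase. Enthalpy brings a barrier that comes to 19.1 kcal/mol in enthalpy above the separated molecules at ωB97M-V/def2-TZVP//B3LYP-D3(BJ)/def2-SVP in the gas phase. The free energy of activation is the difference in free energy between the transition state and the starting molecules, the quantity that fixes the rate of the step. The plain harmonic treatment gives a barrier that comes to 34.1 kcal/mol in free energy (harmonic, 1 atm) above the separated molecules at ωB97M-V/def2-TZVP//B3LYP-D3(BJ)/def2-SVP in the gas phase. The treatment of low modes gives a barrier that comes to 34.4 kcal/mol in free energy (low modes after Grimme, 1 atm) above the separated molecules at ωB97M-V/def2-TZVP//B3LYP-D3(BJ)/def2-SVP in the gas phase. With the standard state changed, the harmonic treatment has a barrier that comes to 32.2 kcal/mol in free energy (harmonic, 1 M) above the separated molecules at ωB97M-V/def2-TZVP//B3LYP-D3(BJ)/def2-SVP in the gas phase. The low-mode treatment on that standard state has a barrier that comes to 32.5 kcal/mol in free energy (low modes after Grimme, 1 M) above the separated molecules at ωB97M-V/def2-TZVP//B3LYP-D3(BJ)/def2-SVP in the gas phase.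

The count can also start from the complex of the two partners, the minimum at the reactant end of the path. From there the calculation has a barrier that comes to 22.7 kcal/mol in electronic energy above the complex of the two partners at ωB97M-V/def2-TZVP//B3LYP-D3(BJ)/def2-SVP in the gas phase. In free energy the same complex gives a barrier that comes to 25.8 kcal/mol in free energy (low modes after Grimme, 1 M) above the complex of the two partners at ωB97M-V/def2-TZVP//B3LYP-D3(BJ)/def2-SVP in the gas phase.

Where does the step lead? The two sides differ by a -4.0 kcal/mol reaction energy in electronic energy between the separate, relaxed molecules of the two sides at ωB97M-V/def2-TZVP//B3LYP-D3(BJ)/def2-SVP in the gas phase. The blind forecast of -6.0 kcal/mol for the reaction energy in electronic energy between the separate, relaxed molecules of the two sides at ωB97M-V/def2-TZVP//B3LYP-D3(BJ)/def2-SVP in the gas phase lies 2.0 kcal/mol under the calculated value and counts as a hit. The path itself shows a 0.4 kcal/mol reaction energy in electronic energy between the minima at the two ends of the path at ωB97M-V/def2-TZVP//B3LYP-D3(BJ)/def2-SVP in the gas phase. The geometry method has a 6.0 kcal/mol reaction energy in electronic energy between the minima at the two ends of the path at B3LYP-D3(BJ)/def2-SVP in the gas phase.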